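The question is which bonds change in `N#CC[C:1]1(CC#N)[CH:3]=[CH:9][CH:6]=[CH:5][CH2:2][S:8]1(=O)=O>>N#CC[C:1](CC#N)=[CH:3]/[CH:9]=[CH:6]\[CH:5]=[CH2:2].O=[S:8]=O` and what barrier the step has. The two carbons bonded to sulfur belong to a seven-membered ring. C1 is quaternary: beyond S8 and the ring carbon C3, it bears two cyanomethyl groups, each a methylene carrying a cyano group. C2 is a ring methylene with two hydrogens, bonded to S8 and to C5. S8 holds two oxygens by double bonds and stands between C1 and C2. Next to C1 stands the double bond C3-C9, next to C2 the double bond C6-C5, and the single bond C9-C6 joins the two.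

As drawn, from left to right, this step is a cheletropic loss of sulfur dioxide from a 2,7-dihydrothiepine 1,1-dioxide to a hexa-1,3,5-triene whose middle double bond is cis along the chain.

Two bonds break, C1-S8 and C2-S8, and S8 leaves the ring with both its oxygens as `O=S=O`. The six carbons that remain form the open chain `[CH2:2]=[CH:5]/[CH:6]=[CH:9]\[CH:3]=[C:1](CC#N)CC#N`. In it, C1-C3 rises to a double bond, C9-C6 rises to a double bond and C5-C2 rises to a double bond, while C3-C9 drops to a single bond and C6-C5 drops to a single bond. C1 is now one end of the triene and bears its two cyanomethyl groups, and C2 is a terminal methylene at the other end.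

Barriers from the reactant at its lowest located minimum, in electronic energy, in the gas phase, on geometries optimised at B3LYP-D3(BJ)/def2-SVP. This step's barrier reads 19.4 kcal/mol at B3LYP-D3(BJ)/def2-SVP and 22.9 kcal/mol at B3LYP-D3(BJ)/def2-TZVP, a move by +3.5 kcal/mol. Its class, 109 steps computed alike, has a median of +4.9 kcal/mol for that change, with eight of ten from +4.3 kcal/mol to +5.3 kcal/mol: this step lies under the lower end of that span. Take the barrier at B3LYP-D3(BJ)/def2-SVP of a next step computed alike and add the median of its class; the barrier at B3LYP-D3(BJ)/def2-TZVP should lie within 0.6 kcal/mol of that: in the class itself that held for eight of ten or more of the steps. This step's own barriers, 19.4 kcal/mol at B3LYP-D3(BJ)/def2-SVP and 22.9 kcal/mol at B3LYP-D3(BJ)/def2-TZVP, differ by 3.5 kcal/mol; the class's median added gives a sum of 24.3 kcal/mol, 1.4 kcal/mol away: outside the allowance. This step is one of the 109 steps counted. B3LYP-D3(BJ)/def2-TZVP puts this step's barrier too low: on the same geometries ωB97M-V/def2-TZVP gives 35.0 kcal/mol.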